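In `C[C@H:8](c1c(F)c(F)c(F)c(F)c1F)[OH:6].C1C[C:1](=[O:5])C1>>C[C:8](c1c(F)c(F)c(F)c(F)c1F)=[O:6].C1C[CH:1]([OH:5])C1` the alcohol `C[C@@H:8]([OH:6])c1c(F)c(F)c(F)c(F)c1F` carries a pentafluorophenyl group on C8, the carbon that also holds H8 and the oxygen O6. Its partner is cyclobutanone, `[O:5]=[C:1]1CCC1`, whose carbonyl group is C1 and O5. Its ring has four carbons. The second member starts from `C[C@@H:8]([OH:6])c1ccoc1`, with a 3-furyl group on C8. Nothing else differs.

Which bonds change? H8 moves from C8 to C1, and H6 moves from O6 to O5. H8-C1 and H6-O5 form, and H8-C8 and O6-H6 break. The varied group is bonded directly to C8, an atom that loses a bond.

What should such a change do? The forecaster reasoned that C8 would lose electron density as H8 departs as a hydride. It reasoned that a group pushing electron density toward C8 would ease this. The 3-furyl ring should donate into that centre by conjugation. The five fluorines of the pentafluorophenyl group should pull electron density away, and that would destabilize the transition state. The forecaster expected the 3-furyl member to have the lower barrier, and it guessed how wide the gap would be.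

Unless something else is named, barriers are counted from the separated molecules and given in electronic energy, in the gas phase, at ωB97M-V/def2-TZVP//B3LYP-D3(BJ)/def2-SVP. The blind forecast that the 3-furyl member would have the lower barrier holds: the barrier in electronic energy above the separated molecules at ωB97M-V/def2-TZVP//B3LYP-D3(BJ)/def2-SVP in the gas phase for the 3-furyl member, 26.9 kcal/mol, is lower than that for the pentafluorophenyl member, 31.6 kcal/mol. On the size of the gap, the blind forecast of 3.0 kcal/mol for the gap by which the 3-furyl member would lie below the other, both barriers taken in electronic energy above the separated molecules at ωB97M-V/def2-TZVP//B3LYP-D3(BJ)/def2-SVP in the gas phase, came out 1.7 kcal/mol too small, which counts as a hit. In the calculation, the barrier in electronic energy above the separated molecules at ωB97M-V/def2-TZVP//B3LYP-D3(BJ)/def2-SVP in the gas phase of the pentafluorophenyl member lies 4.7 kcal/mol above that of the 3-furyl member.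

Where on the path do the two saddle points stand? By bond order is meant the Wiberg bond order in the IAO basis, by charge the IAO charge, at B3LYP-D3(BJ)/def2-SVP. The transition state is central in both members.

What happens at the carbon that bears the group? The pentafluorophenyl member has lengths of 1.33 Å for H8-C1 and 1.19 Å for H6-O5 and 1.35 Å for H8-C8 and 1.19 Å for O6-H6 at the transition state of the pentafluorophenyl member. The 3-furyl member has lengths of 1.31 Å for H8-C1 and 1.24 Å for H6-O5 and 1.37 Å for H8-C8 and 1.15 Å for O6-H6 at the transition state of the 3-furyl member. The two members are about the same in the H8-C1 distance, the H8-C8 distance, the charge on H8, the charge on C8, the charge on O6, the charge on H6, the charge on C1 and the charge on O5, all at the transition state.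

And what of H6, on its way between the two oxygens? At O5, H6-O5 at the transition state of the pentafluorophenyl member, 1.19 Å, is shorter than that bond at the transition state of the 3-furyl member, 1.24 Å. At O6, O6-H6 at the transition state of the 3-furyl member, 1.15 Å, is shorter than that bond at the transition state of the pentafluorophenyl member, 1.19 Å.

How evenly do the bonds change within each member? At the transition state of the pentafluorophenyl member, H8-C1, H6-O5, H8-C8 and O6-H6 are about equally far along. At the transition state of the 3-furyl member, H8-C8 and H8-C1 are about equally far along, and H6-O5 and O6-H6 are about equally far along at the transition state of the 3-furyl member.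

Where does the step end? The pentafluorophenyl alcohol ends as the ketone `CC(=O)c1c(F)c(F)c(F)c(F)c1F`, the 3-furyl alcohol as the ketone `CC(=O)c1ccoc1`, and cyclobutanone as the alcohol `OC1CCC1` in both. The reaction energy in electronic energy between the separate, relaxed molecules of the two sides at ωB97M-V/def2-TZVP//B3LYP-D3(BJ)/def2-SVP in the gas phase for the pentafluorophenyl member, 5.0 kcal/mol, is higher than that for the 3-furyl member, -2.0 kcal/mol. One further pair of barriers remains: the barrier in electronic energy above the separated molecules at B3LYP-D3(BJ)/def2-SVP in the gas phase for the 3-furyl member, 17.7 kcal/mol, is lower than that for the pentafluorophenyl member, 21.5 kcal/mol.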